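I start with what is drawn: `C[C@@:6]1([CH:4]=O)[CH:1]=[CH:5][CH:7]=[C:8]1CC#N`. The ring has five atoms. C6 is its saturated carbon. It carries a methyl group and the formyl group, whose carbon is C4. C6 has two ring neighbours. C1 carries just a hydrogen, and it is double-bonded to C5. C8 carries the cyanomethyl group, and it is double-bonded to C7. C5 and C7 are joined by a single bond, and they close the ring.

What can move? The formyl group can leave C6 and land on a neighbour. C4-C6 breaks on either path. I see a fork, with one bond forming and one breaking on each side.

I take the shift away from the group: `C[C@@:6]1([CH:4]=O)[CH:1]=[CH:5][CH:7]=[C:8]1CC#N>>C[C:6]1=[C:8](CC#N)[CH:7]=[CH:5][C@H:1]1[CH:4]=O`. C4-C1 forms. C6-C8 rises to a double bond, and C5-C7 rises to a double bond. C1-C5 drops to a single bond, and C7-C8 drops to a single bond. C1 ends up saturated, with the formyl group and its hydrogen. The methyl group stays on C6.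

Now the shift onto the substituted carbon: `C[C@@:6]1([CH:4]=O)[CH:1]=[CH:5][CH:7]=[C:8]1CC#N>>C[C:6]1=[CH:1][CH:5]=[CH:7][C@:8]1(CC#N)[CH:4]=O`. C4-C8 forms. C6-C1 rises to a double bond, and C7-C5 rises to a double bond. C8-C7 drops to a single bond, and C5-C1 drops to a single bond. C8 ends up saturated, with the formyl group and the cyanomethyl group side by side.

The same bond breaks on both sides. The paths part at the receiving carbon. What should that choice do? The forecaster reasoned that C4 would meet just a hydrogen on its way to C1. It reasoned that C4 would have to pass beside the cyanomethyl group on its way to C8. The forecaster thought that C8 would end up bearing two groups, and that the transition state would already feel part of that price. The forecaster argued that the cyano group should make C8 slightly less willing to accept the carbonyl carbon. The forecaster reasoned that the shift away from the group would leave a double bond carrying both the methyl and the cyanomethyl groups, and that this product should be the stabler one. That transition state should feel some of this too. The forecaster expected that the shift away from the group would have the lower barrier, and that the gap would be clear.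

The level is ωB97M-V/def2-TZVP//B3LYP-D3(BJ)/def2-SVP in the gas phase and the energies are given in electronic energy, unless something else is named; a barrier is counted from the reactant at its lowest located minimum. Now the two barriers: the blind forecast that the shift away from the group path would have the lower barrier does not hold: the barrier in electronic energy above the reactant at its lowest located minimum at ωB97M-V/def2-TZVP//B3LYP-D3(BJ)/def2-SVP in the gas phase on the shift away from the group path, 15.8 kcal/mol, is higher than that on the shift onto the substituted carbon path, 14.0 kcal/mol. The blind forecast of 3.0 kcal/mol for the gap by which the shift away from the group path would lie below the other, both barriers taken in electronic energy above the reactant at its lowest located minimum at ωB97M-V/def2-TZVP//B3LYP-D3(BJ)/def2-SVP in the gas phase, came out 4.8 kcal/mol too large.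

I write the gap down plainly. The barrier in electronic energy above the reactant at its lowest located minimum at ωB97M-V/def2-TZVP//B3LYP-D3(BJ)/def2-SVP in the gas phase of the shift away from the group path lies 1.8 kcal/mol above that of the shift onto the substituted carbon path. At the fork, the shift onto the substituted carbon path is favoured over the shift away from the group path, of the paths computed.

I leave the energies for a moment and go to the saddle points. Three things remain to look at: the new bond, the receiving carbon and the two products. Charges are IAO charges and bond orders are Wiberg bond orders in the IAO basis, at B3LYP-D3(BJ)/def2-SVP.

I take the new bond on each side. C4-C1 has made 45% of its change in bond order at the transition state of the shift away from the group path. C4-C8 has made 46% of its change in bond order at the transition state of the shift onto the substituted carbon path. I place each saddle point on its path. The transition state is central in both paths.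

Next I check the breaking bond and the two atoms it joins. The two paths are about the same in the share of its change in bond order that C4-C6 has made, the charge on C4 and the charge on C6, all at the transition state.

That leaves the receiving carbons. The saddle points show C1 with a charge of -0.15 e at the transition state of the shift away from the group path, beside C8 with a charge of 0.00 e at the transition state of the shift onto the substituted carbon path.

I move on to the two products as relaxed molecules. The reaction energy in electronic energy between the separate, relaxed molecules of the two sides at ωB97M-V/def2-TZVP//B3LYP-D3(BJ)/def2-SVP in the gas phase on the shift away from the group path, 0.2 kcal/mol, is higher than that on the shift onto the substituted carbon path, -1.3 kcal/mol. The forecaster's guess that the shift away from the group would give the stabler product does not hold at this level.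

One last look at the same two saddle points: the barrier in electronic energy above the reactant at its lowest located minimum at B3LYP-D3(BJ)/def2-SVP in the gas phase on the shift onto the substituted carbon path, 12.8 kcal/mol, is lower than that on the shift away from the group path, 14.7 kcal/mol.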